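The bonds to make and break, by atom label, can be read off this reaction: `CC(=O)[C:5]#[N+:9][O-:4].CO[C@@H](C)[CH:3]=[O:8]>>CO[C@@H](C)[C@H:3]1[O:4][N:9]=[C:5](C(C)=O)[O:8]1`. As drawn, from left to right, this step is a 1,3-dipolar cycloaddition of a nitrile oxide to a carbonyl group. Two bonds form, C5-O8 and O4-C3. Nothing is cut outright. C5-N9 is a triple bond on the left of the arrow and a double bond on the right, and O8-C3 drops to a single bond. N9-O4 is drawn as a single bond on both sides.

Now the two partners, as a bench chemist sees them. One is the nitrile oxide `CC(=O)[C:5]#[N+:9][O-:4]`. Its reacting atoms run in a chain from C5 through N9 to O4, with a formal positive charge on N9 and a formal negative charge on O4. C5 carries an acetyl group, attached through the carbonyl carbon, so a ketone sits directly on a reacting atom. That ketone is not among the bonds that change, and it is still there on C5 in the product.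

The other partner is the aldehyde `CO[C@@H](C)[CH:3]=[O:8]`. C3 is the aldehyde carbon, double-bonded to O8, and it carries one hydrogen and a side chain. The carbon of that side chain attached to C3 bears a methoxy group, a methyl group and a hydrogen, and it is drawn as a stereocentre. The methoxy group therefore stands one carbon away from C3, and its oxygen takes no part in the bonds that change.

The pairing is fixed by the drawing: C5 joins O8, and O4 joins C3. The two ends of the chain thus span the carbonyl group. The product is `CO[C@@H](C)[C@H:3]1[O:4][N:9]=[C:5](C(C)=O)[O:8]1`, with a five-membered ring that runs C3, O4, N9, C5, O8 and back to C3. In it the formal charges are gone. C3 now holds two ring oxygens, O4 and O8, along with its hydrogen and the side chain, and it is drawn with a defined configuration. C5 holds O8, the acetyl group and its double bond to N9. At the saddle point the reacting atoms form a ring of five atoms.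

A bond's progress is the share made of its change in Wiberg bond order from end to end of the path; the energies, electronic, in the gas phase, at B3LYP-D3(BJ)/def2-SVP, count from the complex of the two partners. The step has a barrier of 16.4 kcal/mol and a reaction energy of -24.2 kcal/mol. At the saddle point C5-O8 measures 1.94 Å (bond order 0.32) and O4-C3 measures 2.15 Å (bond order 0.29). At the saddle point the two forming bonds have come 31% of their way on the mean; its class, 50 steps computed alike, has a median of 30%, with eight of ten from 27% to 31%: this step lies at the upper edge of that span, within a point of its end. These steps split at their median reaction energy, -28.4 kcal/mol: the more downhill half has its saddle points at a median of 29%, the other half at 31%: in this class the bonds have come less far at the saddle points of the more downhill steps; this step is of the less downhill half. Beside two other classes computed alike, from the most downhill on, each with its median reaction energy and the median of how far the bonds have come at its saddle points: a retro-Diels-Alder loss of dinitrogen from the bicyclic adduct of an azine and an alkene, 214 steps: -35.3 kcal/mol, 39%; this step's class, 50 steps: -28.4 kcal/mol, 30%; a selenoxide syn elimination, 73 steps: -6.7 kcal/mol, 46%. A next step of this step's class has 3 points to allow for around the class's median: eight of ten or more of its steps keep within that; less far the more downhill that next step is. With the geometries unchanged, a better level, ωB97M-V/def2-TZVP, gives this step a reaction energy of -32.1 kcal/mol. At ωB97M-V/def2-TZVP the median reaction energy for this step's class would be about -38 kcal/mol in place of -28.4 kcal/mol.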